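`C1CC1[N+:2](=[CH2:5])[O-:8].C[C:3]([N+](=O)[O-])=[CH2:4]>>C[C@@:3]1([N+](=O)[O-])[CH2:5][N:2](C2CC2)[O:8][CH2:4]1`

`CC[N+:2](=[CH2:5])[O-:8].C[C:3]([N+](=O)[O-])=[CH2:4]>>CC[N:2]1[CH2:5][C@:3](C)([N+](=O)[O-])[CH2:4][O:8]1`

As drawn, from left to right, either reaction is a 1,3-dipolar cycloaddition of a nitrone to an alkene.

The single change between the two structures is the group on N2: a cyclopropyl ring, joined through one of its three carbons, in the cyclopropyl member, and an ethyl group, joined through its methylene carbon, in the ethyl member. In each member, one reactant is a nitrone. Its methylene carbon C5 is doubly bonded to N2, which carries a formal positive charge, and O8 is singly bonded to N2 and carries a formal negative charge. The other reactant, identical in both members, is an alkene: its terminal methylene carbon C4 is doubly bonded to C3, which bears a methyl group and a nitro group. Two new bonds form, C5-C3 and O8-C4, and no bond breaks as drawn. C5-N2 drops to a single bond, and C3-C4 drops to a single bond. The varied group sits on N2, an atom that gains no new bond and stands next to C5 and O8, which each gain one. Each product is a saturated ring of five atoms, running N2, C5, C3, C4, O8 and back to N2. C3 keeps its methyl and nitro groups, and N2 keeps its cyclopropyl or ethyl group.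

Both members' barriers are counted from the separated molecules; two barriers that lie 1.0 kcal/mol or less apart count as too close to call; the barriers are told in electronic energy, all of them at B3LYP-D3(BJ)/def2-SVP; the geometries come from the gas phase for both media. Each member's transition state is the exo one; the endo paths are not compared here.

In the gas phase the calculation gives 4.0 kcal/mol for the cyclopropyl member and 2.8 kcal/mol for the ethyl member; the gap is 1.2 kcal/mol, and the lower barrier is the ethyl member's.

The cyclopropyl member's barrier stands at 4.7 kcal/mol and the ethyl member's at 3.6 kcal/mol in a conductor-like polarizable continuum model of toluene, a gap of 1.1 kcal/mol with the ethyl member as the lower.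

The barriers move by +0.7 kcal/mol for the cyclopropyl member and by +0.8 kcal/mol for the ethyl member between the gas phase and the conductor-like model of toluene; the gap, the ethyl member's barrier less the cyclopropyl member's, goes from -1.2 kcal/mol to -1.1 kcal/mol: a move of 0.1 kcal/mol.

Over 161 counted pairs, made of 208 reactions of this class, a barrier's move has a median size of 1.5 kcal/mol, a gap's move one of 0.2 kcal/mol, and eight of ten gaps move by no more than 0.5 kcal/mol; 97 of the pairs have a gap that is called in the gas phase: in the conductor-like model of toluene the order is kept in 87 of these, turned round in none and too close to call in 10; this pair is one of those counted.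

Turning to a further pair of the class, the gap in the conductor-like model of toluene is usually found within 0.5 kcal/mol of the gap in the gas phase; a single barrier is another matter: its median move, 1.5 kcal/mol, is at least twice the gap's, 0.2 kcal/mol; the 0.5 kcal/mol comes from the spread of the gaps' moves and holds nothing of the error of the continuum model.

This pair's own move of the gap, 0.1 kcal/mol, lies within the 0.5 kcal/mol of eight in ten; the ethyl member has the lower barrier in the gas phase and in the conductor-like model of toluene alike: the order holds.

How often such an estimate holds was counted on some computed cases of the class; for further cases it may hold less often.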